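Notes on a fork, starting from the atoms as drawn. The two partners are `[CH:8]#[N+:3][NH-:5]` and `CCC(=O)/[CH:1]=[CH:7]\C`. In the ketone the double bond runs between C1 and C7, with the propanoyl group and a hydrogen on C1, the methyl group and a hydrogen on C7, and the two carbon groups drawn cis. In the other partner C8 is a terminal carbon with one hydrogen, bonded to N3, which has no hydrogen and carries the formal plus charge. N3 is bonded to N5, which has one hydrogen and the formal minus charge. So the open ends are C8 and N5, and each must end up on one alkene carbon. That gives two ways of pairing.

One is the propanoyl-bearing carbon at carbon path: `[CH:8]#[N+:3][NH-:5].CCC(=O)/[CH:1]=[CH:7]\C>>CCC(=O)[C@H:1]1[CH:8]=[N:3][NH:5][C@H:7]1C`. Here C8-C1 forms and N5-C7 forms. The other is the propanoyl-bearing carbon at nitrogen path: `[CH:8]#[N+:3][NH-:5].CCC(=O)/[CH:1]=[CH:7]\C>>CCC(=O)[C@@H:1]1[NH:5][N:3]=[CH:8][C@@H:7]1C`. Here C8-C7 forms and N5-C1 forms. Either way two bonds form, C1-C7 drops to a single bond, N3-C8 drops from a triple to a double bond, and a ring of five atoms closes, with C1, C7, N5, N3 and C8 in it. What differs is the neighbour: in one product the propanoyl-bearing C1 sits next to C8, in the other next to N5.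

From the structures alone one would expect the propanoyl group to polarise the double bond. The forecaster reasoned that C7 should be the carbon that accepts a nucleophile, and that C8 should carry the nucleophilic character of its partner. It reasoned that the largest orbital coefficients should sit on C8 and C7, and that matching them would mean C8-C7 and N5-C1. The forecaster argued that negative charge building on C1 would then spread onto the carbonyl oxygen. It thought that the opposite pairing would work against the polarisation of the double bond. The forecaster expected that the propanoyl-bearing carbon at nitrogen path would have the lower barrier.

Unless the sentence names something else, read every energy as electronic energy at ωB97M-V/def2-TZVP on geometries from B3LYP-D3(BJ)/def2-SVP in the gas phase and every barrier as measured from the separated molecules. On the barriers themselves, the blind forecast that the propanoyl-bearing carbon at nitrogen path would have the lower barrier does not hold: the barrier in electronic energy above the separated molecules at ωB97M-V/def2-TZVP//B3LYP-D3(BJ)/def2-SVP in the gas phase on the propanoyl-bearing carbon at nitrogen path, 5.5 kcal/mol, and that on the propanoyl-bearing carbon at carbon path, 5.4 kcal/mol, are about the same. Set side by side, the barrier in electronic energy above the separated molecules at ωB97M-V/def2-TZVP//B3LYP-D3(BJ)/def2-SVP in the gas phase of the propanoyl-bearing carbon at carbon path and that of the propanoyl-bearing carbon at nitrogen path lie 0.1 kcal/mol apart, which counts as about the same. The propanoyl-bearing carbon at carbon path and the propanoyl-bearing carbon at nitrogen path lie too close to name a winner.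

Now the transition states themselves. Each has its reacting atoms in a ring of five atoms, and each is s-cis: the carbonyl oxygen of the propanoyl group lies on the same side of its bond to C1 as the double bond between C1 and C7. By bond order is meant the Wiberg bond order in the IAO basis, at B3LYP-D3(BJ)/def2-SVP. For placing them on the path, the transition state is early in both paths.

Bond by bond, C8-C1 stands at 23% of its change in bond order at the transition state of the propanoyl-bearing carbon at carbon path, and N5-C7 stands at 28% of its change in bond order. Now the other path: C8-C7 stands at 30% of its change in bond order at the transition state of the propanoyl-bearing carbon at nitrogen path, and N5-C1 stands at 17% of its change in bond order. What about the average over the two forming bonds? The mean share of their change in bond order that the two forming bonds have made at the transition state of the propanoyl-bearing carbon at nitrogen path, 23%, and that at the transition state of the propanoyl-bearing carbon at carbon path, 25%, are about the same. How evenly do they move? The synchronicity at the transition state of the propanoyl-bearing carbon at nitrogen path, 0.72, is smaller than that at the transition state of the propanoyl-bearing carbon at carbon path, 0.89.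

Now the products: the reaction energy in electronic energy between the separate, relaxed molecules of the two sides at ωB97M-V/def2-TZVP//B3LYP-D3(BJ)/def2-SVP in the gas phase on the propanoyl-bearing carbon at nitrogen path, -65.8 kcal/mol, is higher than that on the propanoyl-bearing carbon at carbon path, -67.1 kcal/mol. And back to the barriers at the level of the geometries: the barrier in electronic energy above the separated molecules at B3LYP-D3(BJ)/def2-SVP in the gas phase on the propanoyl-bearing carbon at nitrogen path, 2.0 kcal/mol, and that on the propanoyl-bearing carbon at carbon path, 2.3 kcal/mol, are about the same.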